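`[F:7][C:9][F:3].CC(C)(c1cc(F)cc(F)c1)[C:2]#[CH:8]`

Notes on this step, for later. On one side sits a single carbon, C9, with F7 and F3 on it and nothing else. On the other side sits a terminal alkyne, C2 triple-bonded to C8. C8 bears one hydrogen. C2 bears a quaternary carbon, which carries two methyl groups and a phenyl ring, and that ring has two fluorines of its own, each meta to the point of attachment, with one ring carbon between them. The reaction as drawn: `[F:7][C:9][F:3].CC(C)(c1cc(F)cc(F)c1)[C:2]#[CH:8]>>CC(C)(c1cc(F)cc(F)c1)[C:2]1=[CH:8][C@:9]1([F:7])[F:3]`. As drawn, from left to right, this step is an addition of a singlet carbene to an alkyne (a cyclopropene forms).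

The carbene brings one carbon to the bonding, C9, which as drawn has two bonds, both to fluorine. The two alkyne carbons are different ends: C8 is the end with the hydrogen, and C2 is the end joined to the quaternary carbon. The aryl ring stands one carbon away from C2, with that quaternary carbon in between. The methyl groups, the aryl ring and its fluorines appear on the right of the arrow exactly as on the left. Every atom of the two reactants reappears in the product, and nothing leaves.

Two bonds form, C9-C8 and C9-C2, both from the one carbene carbon. C8-C2 drops from a triple to a double bond. New in the product is a three-membered ring of C2, C8 and C9, with its double bond between C2 and C8. C8 bears its hydrogen, C2 bears the quaternary carbon, and C9, now with four bonds, bears F7 and F3.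

Barriers from the separated molecules, in electronic energy, in the gas phase, on geometries optimised at B3LYP-D3(BJ)/def2-SVP. From B3LYP-D3(BJ)/def2-SVP to B3LYP-D3(BJ)/def2-TZVP this step's barrier goes from 5.8 kcal/mol to 8.7 kcal/mol: by +2.9 kcal/mol. Eight of ten of the 30 steps of its class computed alike show a move between +2.3 kcal/mol and +3.5 kcal/mol, with a median of +2.9 kcal/mol: this step lies inside that span. The barrier at B3LYP-D3(BJ)/def2-SVP with the class's median added came within 0.6 kcal/mol of the barrier at B3LYP-D3(BJ)/def2-TZVP in eight of ten or more of these steps: allow for as much on a next step of the class. On this step itself 5.8 kcal/mol with the median added gives 8.7 kcal/mol, 0.0 kcal/mol from the 8.7 kcal/mol at B3LYP-D3(BJ)/def2-TZVP: within that allowance; taken as it is, the barrier at B3LYP-D3(BJ)/def2-SVP misses that at B3LYP-D3(BJ)/def2-TZVP by 2.9 kcal/mol; this step is one of the 30 steps counted.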